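`C[CH:7](C[N:3]=[O:2])[NH:4]O`

A: C7 carries a methyl group and N4, and N4 carries a hydroxyl group. A methylene links C7 to N3, the nitroso nitrogen, and O2 sits on N3 by a double bond. The step as drawn is `C[CH:7](C[N:3]=[O:2])[NH:4]O>>C[CH:7]1C[N:3]1[O:2][NH:4]O`.

B: Which bonds have to change?

A: C7-N3 forms, N4-O2 forms, C7-N4 breaks, and N3-O2 drops to a single bond. C7, N3, O2 and N4 make up the ring of four atoms at the transition state. The product carries a three-membered ring, and its hydroxyl group stays on N4.

B: What would one expect from these structures alone?

A: The forecaster thought N4 a poor leaving group and N3 a weak nucleophile, and it judged the passage costly. The forecaster reasoned that C7-N4 would stretch and break first, since positive charge building on C7 would draw N3 in. N4 should then swing onto O2 once it had departed, so that N4-O2 would form last. The forecaster inferred a path in two stages from that sequence. The product was thought to be the higher-energy side, so the transition state should be late.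

B: On what footing do we follow the path?

A: Barriers are counted from the minimum at the reactant end of the path; unless something else is named they are given in electronic energy, in the gas phase, at B3LYP-D3(BJ)/def2-SVP. Charges are IAO charges and bond orders are Wiberg bond orders in the IAO basis.

B: Take C7-N3, N4-O2 and C7-N4: where do they stand on the way across?

A: 50% into the stretch of the path in which the bonds change, the electronic energy at B3LYP-D3(BJ)/def2-SVP in the gas phase stands at 85.4 kcal/mol above the minimum at the reactant end of the path; C7-N3 is 2.29 Å long (bond order 0.28), N4-O2 is 1.44 Å long (0.92), C7-N4 is 2.14 Å long (0.40).

B: Where does the transition state lie?

A: The transition state comes at 55% of the stretch of the path in which the bonds change.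

B: And by bond order?

A: The blind forecast that the transition state would be late holds: the three forming and breaking bonds have made 65% of their change in bond order at the transition state, on average: by that measure (under 40% early, over 60% late) it is late; where it lies on the way, in per cent of the stretch, is another measure.

B: How high is that saddle point?

A: The calculation gives an 88.4 kcal/mol barrier in electronic energy above the minimum at the reactant end of the path at ωB97M-V/def2-TZVP//B3LYP-D3(BJ)/def2-SVP in the gas phase, beside an 85.9 kcal/mol barrier in electronic energy above the minimum at the reactant end of the path at B3LYP-D3(BJ)/def2-SVP in the gas phase. The blind forecast of 45.0 kcal/mol for the barrier in electronic energy above the minimum at the reactant end of the path at B3LYP-D3(BJ)/def2-SVP in the gas phase came out 40.9 kcal/mol too low.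

B: Do the bonds change together or one after the other?

A: N4-O2 is half changed at 14% of the stretch of the path in which the bonds change, and C7-N4 is half changed at 42% of that stretch. For the remaining new bond, C7-N3 is half changed at 64% of that stretch.

B: What of C7-N4 against N4-O2?

A: On that pair, the blind forecast that C7-N4 would change before N4-O2 along the path does not hold: along the path C7-N4 lags behind N4-O2.

B: And the course of the path as a whole?

A: The forecast that the path would run in two stages does not hold: the path runs in one stage.

B: What do C7-N3 and C7-N4 show further on?

A: 75% into the stretch of the path in which the bonds change, the electronic energy at B3LYP-D3(BJ)/def2-SVP in the gas phase stands at 79.0 kcal/mol above the minimum at the reactant end of the path; C7-N3 is 2.06 Å long (bond order 0.62), N4-O2 is 1.48 Å long (0.88), C7-N4 is 2.47 Å long (0.12). The point at 75% of that stretch is not the path's end: its energy stands 44.9 kcal/mol above the minimum at the product end of the path. The calculation puts the whole step at a 34.1 kcal/mol reaction energy in electronic energy between the minima at the two ends of the path at B3LYP-D3(BJ)/def2-SVP in the gas phase.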